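`C[C:8](CC[C:3](O)([OH:9])[CH3:6])=[O:4]`

Read as drawn, C3 carries two hydroxyl groups, one of them O9-H9, and the methyl group C6, and two methylene groups link it to C8, the carbonyl carbon of a methyl ketone with its oxygen O4: `C[C:8](CC[C:3](O)([OH:9])[CH3:6])=[O:4]>>C[C:8](CC[C:3](O)=[O:9])([OH:4])[CH3:6]`

In this step a carbon-carbon bond forms, a hydrogen-oxygen bond forms, a carbon-carbon bond breaks, a hydrogen-oxygen bond breaks, a carbon-oxygen single bond becomes a double bond and a carbon-oxygen double bond becomes a single bond; the steps of its class, steps that start from one molecule, taken from two public data sets and computed anew, all share this pattern of bonds between the same elements. Membership goes by the changing bonds and by which of them share an atom, not by what else the molecule bears; the largest member has 10 non-hydrogen atoms.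

What is the reactant? It is one open chain of six carbons, a ketone at C8 and a geminal diol at C3.

What changes at C3? C3-C6 breaks, and the methyl group C6 leaves C3. O9-H9 breaks as well, and C3-O9 rises to a double bond.

What changes at C8? C6-C8 forms, which hands the same methyl group to the carbonyl carbon. C8-O4 drops to a single bond, and O4-H9 forms, with H9 now on the oxygen of the former ketone.

Which atoms take part at the saddle point? C3, C6, C8, O4, H9 and O9 form a ring of six atoms there.

What is new in the product? C3 is now the carbon of a carboxylic acid group, and C8 is a tertiary alcohol carbon bearing two methyl groups and the hydroxyl group O4-H9.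

Electronic energies in the gas phase, barriers from the minimum at the reactant end of the path; both levels on geometries from B3LYP-D3(BJ)/def2-SVP.

At M06-2X/def2-TZVP this step's barrier is 62.1 kcal/mol, at ωB97M-V/def2-TZVP 62.3 kcal/mol: a move by +0.2 kcal/mol. For that change the class's median is +0.4 kcal/mol over 178 steps computed alike; eight of ten lie between -0.5 kcal/mol and +2.2 kcal/mol; this step lies inside that span. In the median the class hardly moves, by +0.4 kcal/mol: what matters is the allowance; for a next step of this class computed alike, add the class's median to its barrier at M06-2X/def2-TZVP and allow 1.8 kcal/mol either way for the barrier at ωB97M-V/def2-TZVP: eight of ten or more of the counted steps lay inside. Left as it stands, this step's 62.1 kcal/mol at M06-2X/def2-TZVP lies 0.2 kcal/mol from its barrier at ωB97M-V/def2-TZVP; the class's median added gives a sum of 62.5 kcal/mol, 0.2 kcal/mol away: within the allowance. This step is itself among the 178 steps counted.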